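Exam question: how high is the barrier of the step `[cH:5]1[cH:10][n:8][n:7][cH:4][n:2]1.COC(=O)O[CH:9]=[CH2:3]>>COC(=O)O[C@@H:9]1[C@H:10]2[CH:5]=[N:2][C@H:4]([N:7]=[N:8]2)[CH2:3]1`, and how does the quoted number change with the kind of energy and the starting point of the count?

The ring of `[cH:5]1[cH:10][n:8][n:7][cH:4][n:2]1` holds six atoms, three of them nitrogen. In that ring C4 stands between N7 and N2, while C10 stands between C5 and N8. In `[CH2:3]=[CH:9]OC(=O)OC` the carbonate oxygen sits on C9, and C3 is the methylene end. Two bonds form, C10-C9 and C4-C3. C9-C3 drops to a single bond. N8-N7 rises to a double bond, and C5-N2 rises to a double bond. The step drawn here, read from left to right, is a Diels-Alder reaction of an azine with an alkene.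

The forecaster reasoned that the carbonate oxygen would donate less than an ether oxygen, because the carbonyl group would pull density away. It reasoned that the lost ring stabilisation and the entropic tightness of two molecules joining should both raise the cost. For the reaction energy, two pi bonds becoming two sigma bonds should release energy. The forecaster thought that the lost ring stabilisation and the azo-bridged bicycle should cut that gain, and that the step should still run downhill.

Now the height. Here the level is ωB97M-V/def2-TZVP//B3LYP-D3(BJ)/def2-SVP in the gas phase, energies are told in electronic energy and a barrier is measured from the separated molecules, save where something else is named. The calculation finds a 20.5 kcal/mol barrier at ωB97M-V/def2-TZVP//B3LYP-D3(BJ)/def2-SVP in the gas phase, in electronic energy, above the separated molecules. The blind forecast of 26.0 kcal/mol for the barrier in electronic energy above the separated molecules at ωB97M-V/def2-TZVP//B3LYP-D3(BJ)/def2-SVP in the gas phase lies 5.5 kcal/mol over the calculated value.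

Zero-point energy is the vibrational energy that a molecule keeps even in its lowest state. With that term included, the saddle point stands at a 22.1 kcal/mol barrier at ωB97M-V/def2-TZVP//B3LYP-D3(BJ)/def2-SVP in the gas phase, in electronic energy with zero-point energy, above the separated molecules. Enthalpy comes next, with a 21.2 kcal/mol barrier at ωB97M-V/def2-TZVP//B3LYP-D3(BJ)/def2-SVP in the gas phase, in enthalpy, above the separated molecules. In free energy the count reaches a 35.6 kcal/mol barrier at ωB97M-V/def2-TZVP//B3LYP-D3(BJ)/def2-SVP in the gas phase, in free energy (harmonic, 1 atm), above the separated molecules. Treating the low modes after Grimme gives a 36.1 kcal/mol barrier at ωB97M-V/def2-TZVP//B3LYP-D3(BJ)/def2-SVP in the gas phase, in free energy (low modes after Grimme, 1 atm), above the separated molecules. Taken to the other standard state, the harmonic count stands at a 33.7 kcal/mol barrier at ωB97M-V/def2-TZVP//B3LYP-D3(BJ)/def2-SVP in the gas phase, in free energy (harmonic, 1 M), above the separated molecules. The low-mode count at that standard state comes to a 34.2 kcal/mol barrier at ωB97M-V/def2-TZVP//B3LYP-D3(BJ)/def2-SVP in the gas phase, in free energy (low modes after Grimme, 1 M), above the separated molecules.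

Everything so far starts from the separated molecules. The other starting point is the complex of the two partners, the minimum at the reactant end of the path. From there the saddle point stands at a 26.2 kcal/mol barrier at ωB97M-V/def2-TZVP//B3LYP-D3(BJ)/def2-SVP in the gas phase, in electronic energy, above the complex of the two partners. In free energy the same count comes to a 30.3 kcal/mol barrier at ωB97M-V/def2-TZVP//B3LYP-D3(BJ)/def2-SVP in the gas phase, in free energy (harmonic, 1 atm), above the complex of the two partners. Counted from the complex of the two partners the barrier in electronic energy at B3LYP-D3(BJ)/def2-SVP in the gas phase is 7.8 kcal/mol higher than counted from the separated molecules. One caution: in a basis of this size each partner borrows the other's basis functions once the two are close, which lowers the complex and the transition state by a few kcal/mol against the separated molecules (basis-set superposition).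

Last comes where the step leads. The step has a -19.4 kcal/mol reaction energy at ωB97M-V/def2-TZVP//B3LYP-D3(BJ)/def2-SVP in the gas phase, in electronic energy, between the separate, relaxed molecules of the two sides. The blind forecast of -15.0 kcal/mol for the reaction energy in electronic energy between the separate, relaxed molecules of the two sides at ωB97M-V/def2-TZVP//B3LYP-D3(BJ)/def2-SVP in the gas phase lies 4.4 kcal/mol over the calculated value. The calculation also gives a -13.7 kcal/mol reaction energy at ωB97M-V/def2-TZVP//B3LYP-D3(BJ)/def2-SVP in the gas phase, in electronic energy, between the minima at the two ends of the path. The same path carries a -7.6 kcal/mol reaction energy at B3LYP-D3(BJ)/def2-SVP in the gas phase, in electronic energy, between the minima at the two ends of the path.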